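`CC(C)(C)O[CH2:2]/[CH:9]=[CH:4]\[CH:11]=[CH:6]/[CH:1]=[CH2:7]`

Both reactions run on the same seven-carbon chain, with the atoms in the order C2, C9, C4, C11, C6, C1, C7, double bonds at C9-C4, C11-C6 and C1-C7, and a methylene end at C7. In both, H2 passes from C2 to C7: H2-C7 forms and H2-C2 breaks. In the same step, C2-C9, C4-C11 and C6-C1 each rise to a double bond, while C9-C4, C11-C6 and C1-C7 each drop to a single bond. The two reactions are `CC(C)(C)O[CH2:2]/[CH:9]=[CH:4]\[CH:11]=[CH:6]/[CH:1]=[CH2:7]>>CC(C)(C)O/[CH:2]=[CH:9]/[CH:4]=[CH:11]\[CH:6]=[CH:1]/[CH3:7]` and `NC(=O)[CH2:2]/[CH:9]=[CH:4]\[CH:11]=[CH:6]/[CH:1]=[CH2:7]>>NC(=O)/[CH:2]=[CH:9]/[CH:4]=[CH:11]\[CH:6]=[CH:1]/[CH3:7]`.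

Only the group on C2 differs: a tert-butoxy group, attached through oxygen, in the one, and a carbamoyl group, attached through its carbonyl carbon, in the other. C2 gives up H2, so the group stands directly on an atom that loses a bond, and the receiving carbon C7 lies at the opposite end of the chain. What does this exchange do to the barrier of the shift? How far have the breaking and the forming bond come at each saddle point? What charge does C2 carry there, and where does each reaction end?

Energies are given in electronic energy at ωB97M-V/def2-TZVP//B3LYP-D3(BJ)/def2-SVP in the gas phase, unless something else is named, and a barrier is counted from the reactant at its lowest located minimum. In the calculation, going from the carbamoyl member to the tert-butoxy member lowers the barrier in electronic energy above the reactant at its lowest located minimum at ωB97M-V/def2-TZVP//B3LYP-D3(BJ)/def2-SVP in the gas phase by 2.1 kcal/mol, from 25.7 kcal/mol to 23.6 kcal/mol.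

The saddle points come next. By bond order is meant the Wiberg bond order in the IAO basis, by charge the IAO charge, at B3LYP-D3(BJ)/def2-SVP. The group stands on C2. The bond to ask about next is H2-C2, and with it H2-C7. How far has each of the two come? At the transition state of the tert-butoxy member, H2-C2 and H2-C7 are about equally far along. Turning to the other member, at the transition state of the carbamoyl member, H2-C2 and H2-C7 are about equally far along. Along the reaction path, the transition state is central in both members. The two members are about the same in the mean share of their change in bond order that the two forming and breaking bonds have made, the charge on C7 and the synchronicity, all at the transition state.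

Now the atom that carries the group: what charge sits on C2? The charge on C2 at the transition state of the carbamoyl member, -0.25 e, is more negative than that at the transition state of the tert-butoxy member, 0.02 e. The migrating atom itself shows a charge of 0.14 e on H2 at the transition state of the tert-butoxy member and a charge of 0.16 e on H2 at the transition state of the carbamoyl member.

Where does each reaction end? The reaction energy in electronic energy between the separate, relaxed molecules of the two sides at ωB97M-V/def2-TZVP//B3LYP-D3(BJ)/def2-SVP in the gas phase for the tert-butoxy member, -7.8 kcal/mol, is lower than that for the carbamoyl member, -3.2 kcal/mol. For a second view of the barriers, the barrier in electronic energy above the reactant at its lowest located minimum at B3LYP-D3(BJ)/def2-SVP in the gas phase for the carbamoyl member, 18.9 kcal/mol, is higher than that for the tert-butoxy member, 16.8 kcal/mol.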